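`c1ccc([N+:7](=[CH2:8])[O-:2])cc1.Fc1c(F)c(F)c([C:1]#[CH:6])c(F)c1F`

The one position that varies here is the group on C1, and five groups are tried there: pentafluorophenyl, 2-fluorophenyl, 4-pyridyl, 4-bromophenyl and 3-chlorophenyl. The other partner stays the same throughout. With the pentafluorophenyl group in place, the reaction as drawn is `c1ccc([N+:7](=[CH2:8])[O-:2])cc1.Fc1c(F)c(F)c([C:1]#[CH:6])c(F)c1F>>Fc1c(F)c(F)c([C:1]2=[CH:6][CH2:8][N:7](c3ccccc3)[O:2]2)c(F)c1F`.

What do all five members share? In `c1ccc([N+:7](=[CH2:8])[O-:2])cc1`, C8 is double-bonded to N7, and N7 also carries O2; N7 is drawn with a positive charge and O2 with a negative one. In `Fc1c(F)c(F)c([C:1]#[CH:6])c(F)c1F`, C1 and C6 are joined by a triple bond, C6 bears a hydrogen, and C1 bears the group that varies. Two bonds form, C8-C6 and O2-C1, and they close a ring of C1, C6, C8, N7 and O2. C8-N7 drops to a single bond, and C6-C1 is drawn as a double bond in `Fc1c(F)c(F)c(C2=CCN(c3ccccc3)O2)c(F)c1F`. At the transition state of every member, the reacting atoms form a ring of five atoms.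

Where does the difference between the members sit? Always on C1, the carbon that takes up O2. Each group is a six-membered ring joined to C1 through one ring carbon, and the groups can be sorted by where their marking atoms stand relative to that carbon. In `C#Cc1c(F)c(F)c(F)c(F)c1F` and `C#Cc1ccccc1F`, fluorine stands beside it: on both neighbouring ring carbons in the first, on one of them in the second. In `C#Cc1ccncc1` and `C#Cc1ccc(Br)cc1`, the marking atom stands opposite it: a ring nitrogen in the first, bromine in the second. In `C#Cc1cccc(Cl)c1`, chlorine stands two ring bonds away from it.

How high is the barrier for each group? Unless the sentence names something else, read every energy as electronic energy at ωB97M-V/def2-TZVP on geometries from B3LYP-D3(BJ)/def2-SVP in the gas phase and every barrier as measured from the separated molecules. For the two groups with fluorine beside the joining carbon, the barrier in electronic energy above the separated molecules at ωB97M-V/def2-TZVP//B3LYP-D3(BJ)/def2-SVP in the gas phase for the pentafluorophenyl member, 7.8 kcal/mol, is lower than that for the 2-fluorophenyl member, 9.4 kcal/mol. A ring nitrogen opposite that carbon gives a barrier for the 4-pyridyl member of 8.6 kcal/mol in electronic energy above the separated molecules at ωB97M-V/def2-TZVP//B3LYP-D3(BJ)/def2-SVP in the gas phase. For bromine and chlorine, the barrier in electronic energy above the separated molecules at ωB97M-V/def2-TZVP//B3LYP-D3(BJ)/def2-SVP in the gas phase for the 4-bromophenyl member, 8.9 kcal/mol, and that for the 3-chlorophenyl member, 9.0 kcal/mol, are about the same. Between the groups, the calculation finds a range of 1.6 kcal/mol between the lowest and the highest value of the barrier in electronic energy above the separated molecules at ωB97M-V/def2-TZVP//B3LYP-D3(BJ)/def2-SVP in the gas phase in the series.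

What reaction energy goes with each group? Closing the ring with the pentafluorophenyl group on C1 comes to a reaction energy for the pentafluorophenyl member of -53.4 kcal/mol in electronic energy between the separate, relaxed molecules of the two sides at ωB97M-V/def2-TZVP//B3LYP-D3(BJ)/def2-SVP in the gas phase. Its neighbour in the sorting has a reaction energy for the 2-fluorophenyl member of -54.9 kcal/mol in electronic energy between the separate, relaxed molecules of the two sides at ωB97M-V/def2-TZVP//B3LYP-D3(BJ)/def2-SVP in the gas phase. With the ring nitrogen in the opposite place there is a reaction energy for the 4-pyridyl member of -54.9 kcal/mol in electronic energy between the separate, relaxed molecules of the two sides at ωB97M-V/def2-TZVP//B3LYP-D3(BJ)/def2-SVP in the gas phase. Bromine in that same place brings a reaction energy for the 4-bromophenyl member of -54.3 kcal/mol in electronic energy between the separate, relaxed molecules of the two sides at ωB97M-V/def2-TZVP//B3LYP-D3(BJ)/def2-SVP in the gas phase. Chlorine, two ring bonds away, brings a reaction energy for the 3-chlorophenyl member of -54.5 kcal/mol in electronic energy between the separate, relaxed molecules of the two sides at ωB97M-V/def2-TZVP//B3LYP-D3(BJ)/def2-SVP in the gas phase.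

How far apart are the atoms of the two new bonds at the saddle point? The optimised structures have lengths of 2.11 Å for C8-C6 and 2.38 Å for O2-C1 at the transition state of the pentafluorophenyl member, lengths of 2.13 Å for C8-C6 and 2.39 Å for O2-C1 at the transition state of the 2-fluorophenyl member and lengths of 2.15 Å for C8-C6 and 2.34 Å for O2-C1 at the transition state of the 4-pyridyl member. The bromine and chlorine cases have lengths of 2.17 Å for C8-C6 and 2.30 Å for O2-C1 at the transition state of the 4-bromophenyl member and lengths of 2.15 Å for C8-C6 and 2.35 Å for O2-C1 at the transition state of the 3-chlorophenyl member.

How far have those bonds come, measured by bond order? The bond orders are of Wiberg's kind, in the IAO basis, at B3LYP-D3(BJ)/def2-SVP. The transition state is early in all five members. On average the two forming bonds stand at 28% of their change in bond order at the transition state of the pentafluorophenyl member, and on average the two forming bonds stand at 27% of their change in bond order at the transition state of the 3-chlorophenyl member.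

How evenly do the two bonds change? The calculation assigns a synchronicity of 0.67 at the transition state of the pentafluorophenyl member, a synchronicity of 0.67 at the transition state of the 2-fluorophenyl member and a synchronicity of 0.70 at the transition state of the 4-pyridyl member. Bromine and chlorine show a synchronicity of 0.76 at the transition state of the 4-bromophenyl member and a synchronicity of 0.71 at the transition state of the 3-chlorophenyl member.

Which of the two new bonds has come further in each member? C8-C6 is further along than O2-C1 at the transition state of the pentafluorophenyl member, and C8-C6 is further along than O2-C1 at the transition state of the 2-fluorophenyl member. C8-C6 is further along than O2-C1 at the transition state of the 4-pyridyl member, and at the transition state of the 3-chlorophenyl member, C8-C6 is further along than O2-C1. With bromine opposite the joining carbon, C8-C6 has made 34% of its change in bond order at the transition state of the 4-bromophenyl member, and O2-C1 has made 21% of its change in bond order.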